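Student: When somebody quotes "the barrier" for this cycloaddition, which number do they mean?

Tutor: Let us begin with the drawing. The dipole `[CH:2]#[N+:8][O-:1]` has a carbon end, C2, which carries one hydrogen, and an oxygen end, O1, with N8 between them. The partner `O=C1CC[CH:6]=[C:9]1Br` is a five-membered ring ketone. C9 bears the bromine and sits next to the carbonyl carbon, and C6 bears a hydrogen and sits next to a methylene group. The bonds C2-C6 and O1-C9 form, which gives `O=C1CC[C@@H:6]2[CH:2]=[N:8][O:1][C@:9]12Br`, and the reacting atoms make a ring of five atoms at the transition state.

What would one say without a computer? The forecaster reasoned that conjugation to the ketone should ease attack by the dipole. It thought that the double bond inside the ring should react more readily than an open-chain one. Against this, the forecaster expected a price for building a fully substituted, brominated carbon at the ring fusion, and it expected some conjugation with the ketone to be given up on the way. For the reaction energy the forecaster argued that two new single bonds should outweigh the pi bonds given up, and it expected the fused product to take a small part of that release back.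

Now a convention is needed: energies are given in electronic energy at ωB97M-V/def2-TZVP//B3LYP-D3(BJ)/def2-SVP in the gas phase, unless something else is named, and a barrier is counted from the separated molecules. With that convention the saddle point stands for a 16.1 kcal/mol barrier in electronic energy above the separated molecules at ωB97M-V/def2-TZVP//B3LYP-D3(BJ)/def2-SVP in the gas phase. On the height of the climb, the blind forecast of 13.0 kcal/mol for the barrier in electronic energy above the separated molecules at ωB97M-V/def2-TZVP//B3LYP-D3(BJ)/def2-SVP in the gas phase lies 3.1 kcal/mol under the calculated value. The product side comes out as a -42.7 kcal/mol reaction energy in electronic energy between the separate, relaxed molecules of the two sides at ωB97M-V/def2-TZVP//B3LYP-D3(BJ)/def2-SVP in the gas phase. The blind forecast of -40.0 kcal/mol for the reaction energy in electronic energy between the separate, relaxed molecules of the two sides at ωB97M-V/def2-TZVP//B3LYP-D3(BJ)/def2-SVP in the gas phase lies 2.7 kcal/mol over the calculated value.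

The starting point of the count is the next thing to vary. The two molecules can settle into a complex on their way to reaction, and from there the same saddle point means a 22.4 kcal/mol barrier in electronic energy above the complex of the two partners at ωB97M-V/def2-TZVP//B3LYP-D3(BJ)/def2-SVP in the gas phase. At the level of the geometry itself, counted from the complex of the two partners the barrier in electronic energy at B3LYP-D3(BJ)/def2-SVP in the gas phase is 7.8 kcal/mol higher than counted from the separated molecules. One caution: in a basis of this size each partner borrows the other's basis functions once the two are close, which lowers the complex and the transition state by a few kcal/mol against the separated molecules (basis-set superposition).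

Then comes the level, with the geometries left as they are: on the geometries optimised at B3LYP-D3(BJ)/def2-SVP, the saddle point's and those of the minima on both sides, the barrier in electronic energy above the separated molecules in the gas phase comes to 10.3 kcal/mol at B3LYP-D3(BJ)/def2-SVP, 15.4 kcal/mol at B3LYP/6-31G(d), 13.2 kcal/mol at B3LYP-D3(BJ)/def2-TZVP, 18.3 kcal/mol at M06-2X/def2-TZVP and 16.1 kcal/mol at ωB97M-V/def2-TZVP. For one of these, set against B3LYP-D3(BJ)/def2-SVP, M06-2X/def2-TZVP//B3LYP-D3(BJ)/def2-SVP raises the barrier, counted from the separated molecules, by 8.0 kcal/mol, both in electronic energy in the gas phase.

The medium comes at the end. For the acetonitrile model, going from the gas phase to the SMD (solvation model based on density) continuum model of acetonitrile at B3LYP-D3(BJ)/def2-SVP, in electronic energy, moves the barrier, counted from the separated molecules, by 0.1 kcal/mol, which counts as about the same. For the toluene model, going from the gas phase to the SMD (solvation model based on density) continuum model of toluene at B3LYP-D3(BJ)/def2-SVP, in electronic energy, moves the barrier, counted from the separated molecules, by 0.9 kcal/mol, which counts as about the same.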